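Begin with what the drawing shows: `C[CH:2]=[N+:7]=[N-:4].CN(C)[CH:5]=[CH2:9]>>CN(C)[C@H:5]1[N:4]=[N:7][C@@H:2](C)[CH2:9]1`. For names, partner A is `C[CH:2]=[N+:7]=[N-:4]`, which bears C2, N4 and N7, and partner B is `[CH2:9]=[CH:5]N(C)C`, which bears C5 and C9. C2 carries a methyl group and is joined to N7, which bears the formal positive charge; N4 is the terminal nitrogen with the formal negative charge. On the other molecule, C5 carries the dimethylamino group and C9 is an unsubstituted methylene end.

What has to change? C2-C9 forms and N4-C5 forms, so a five-membered ring closes. C9-C5 drops to a single bond, and C2-N7 drops to a single bond as well.

How close have the two pairs of atoms come at the saddle point? The optimised structure has lengths of 2.17 Å for C2-C9 and 2.46 Å for N4-C5 at the transition state. For scale, the finished ring shows C2-C9 at 1.53 Å at the product end of the path and N4-C5 at 1.51 Å.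

Distances alone do not tell how much bonding there is, and a definition is needed here: by bond order is meant the Wiberg bond order in the IAO basis, by charge the IAO charge, at B3LYP-D3(BJ)/def2-SVP. On that measure, the bond order of C2-C9 at the transition state, 0.38, is larger than that of N4-C5, 0.24. How far is the change as a whole? In the calculation, the two forming bonds have made 32% of their change in bond order on average at the transition state, and this is an early transition state. Is there any pause along the way? According to the computed path, along the path the bonds change in one stage.

Which partner gives electrons to the other? The orbitals offer one reading: the gap from the HOMO of partner A to the LUMO of partner B at B3LYP-D3(BJ)/def2-SVP, 6.8 eV, is larger than the gap from the HOMO of partner B to the LUMO of partner A at B3LYP-D3(BJ)/def2-SVP, 4.0 eV. The charge that has actually moved comes to a net charge of -0.02 e on partner A at the transition state.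

What does it cost to bring each molecule into shape? That calls for energies and their convention: barriers are counted from the separated molecules; unless something else is named they are given in free energy (harmonic, 1 atm), in the gas phase, at B3LYP-D3(BJ)/def2-TZVP//B3LYP-D3(BJ)/def2-SVP. As for the bending, the electronic distortion energy of partner A at B3LYP-D3(BJ)/def2-SVP in the gas phase, 20.7 kcal/mol, is larger than that of partner B, 6.2 kcal/mol. The pieces of the bookkeeping are these: the 20.7 kcal/mol of electronic energy to distort partner A, the 6.2 kcal/mol of electronic energy to distort partner B and the electronic interaction energy of -13.6 kcal/mol between them add up to the barrier of 13.3 kcal/mol in electronic energy above the separated molecules at B3LYP-D3(BJ)/def2-SVP in the gas phase.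

How high is the climb once thermal terms are included? The answer is a 29.7 kcal/mol barrier in free energy (harmonic, 1 atm) above the separated molecules at B3LYP-D3(BJ)/def2-TZVP//B3LYP-D3(BJ)/def2-SVP in the gas phase. Does that figure depend on the functional chosen? With geometries fixed, keeping the structures of the saddle point and of the minima on both sides as B3LYP-D3(BJ)/def2-SVP gave them, the barrier in free energy (harmonic, 1 atm) above the separated molecules in the gas phase is 27.5 kcal/mol at B3LYP-D3(BJ)/def2-SVP, 32.6 kcal/mol at B3LYP/6-31G(d), 29.4 kcal/mol at M06-2X/6-31G(d), 29.0 kcal/mol at PBE0-D3(BJ)/def2-TZVP and 29.7 kcal/mol at B3LYP-D3(BJ)/def2-TZVP. And where does the step end? The ring closure comes with a -9.1 kcal/mol reaction energy in free energy (harmonic, 1 atm) between the separate, relaxed molecules of the two sides at B3LYP-D3(BJ)/def2-TZVP//B3LYP-D3(BJ)/def2-SVP in the gas phase. For steps of this kind the more reliable ωB97M-V/def2-TZVP puts the reaction energy about 11 kcal/mol lower than B3LYP-D3(BJ)/def2-TZVP does, which would make it about -20 kcal/mol in free energy for this step.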